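How does this ring of carbon atoms come apart, and how high is the barrier of that step?

The ring in which the bonds change is the four-membered carbon ring on the left of the reaction: `[H]/N=[C:4]1\[C:8](=O)[CH2:1][CH2:3]1>>O=[C:8]=[CH2:1].N=[C:4]=[CH2:3]`. The steps classed with this one are steps that start from one molecule, taken from two public data sets and computed anew; they share one pattern of bonds with it: two carbon-carbon bonds break and two carbon-carbon single bonds become double bonds. For the class it counts which bonds change and which of them share an atom, nothing else in the molecule; no member has more than 10 non-hydrogen atoms.

Take the reactant, `[H]/N=[C:4]1/[CH2:3][CH2:1][C:8]1=O`, atom by atom. Going round its ring you meet C1, C3, C4 and C8, and then C1 again. C1 and C3 are methylene carbons. C4 carries a doubly bonded nitrogen, and that nitrogen bears one hydrogen: an imine group. C8 carries a doubly bonded oxygen: a ketone group. C8 stands next to C4 in the ring, so the imine carbon and the carbonyl carbon are directly bonded.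

Two ring bonds break: C1-C3 between the methylene carbons, and C8-C4 between the two carbons that carry nitrogen and oxygen. C1-C8 rises to a double bond, and C3-C4 rises to a double bond. At the saddle point the reacting atoms form a ring of four atoms. One molecule gives two, and the ring is gone. The new molecules are `[CH2:1]=[C:8]=O`, a ketene in which C8 bears double bonds to oxygen and to C1, and `[CH2:3]=[C:4]=N`, a ketenimine in which C4 bears double bonds to nitrogen and to C3.

Measured from the minimum at the reactant end of the path, the two barriers share one level, B3LYP-D3(BJ)/def2-SVP in the gas phase, which also gave geometries and harmonic frequencies; in this class one molecule passes through the saddle point. A barrier with zero-point energy is the electronic barrier plus the change in the energy that vibrations retain at absolute zero. For this step the calculation gives 62.7 kcal/mol in electronic energy and 59.4 kcal/mol with zero-point energy: its correction is -3.3 kcal/mol. Among 63 steps of this class the correction runs from -4.4 kcal/mol to -2.0 kcal/mol in four cases of five, with -3.1 kcal/mol as its median; the step told here lies inside that range. A margin of 1.3 kcal/mol around the electronic barrier less 3.1 kcal/mol took in at least four in five of these steps: keep it for a further step. Checked on this step itself: 59.6 kcal/mol from the rule, 59.4 kcal/mol from the calculation, a distance of 0.2 kcal/mol, inside the margin.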